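Which bonds change in the step `Br[c:1]1[cH:8][cH:9]o[cH:2]1.CC(=[O+]\[B-](F)(F)F)/[CH:7]=[CH:4]/Cl>>C/C(=[O+]\[B-](F)(F)F)[C@@H:7]1[C@@H:2]2O[C@@H:9]([CH:8]=[C:1]2Br)[C@H:4]1Cl`, and how high is its barrier?

C9-C4 and C2-C7 have to form, and no bond breaks outright. In the bromofuran, C2 and C9 are the two ring carbons bonded to the oxygen, C1 carries the bromine and C8 carries a hydrogen. In the other reactant, C7 is the alkene carbon bonded to the carbonyl carbon and C4 is the alkene carbon that carries the chlorine. The carbonyl oxygen of this reactant holds a boron trifluoride unit, drawn with a formal plus charge on the oxygen and a formal minus charge on the boron.

The new bonds pair the atoms in one way: C2, the neighbour of the bromine-bearing C1, joins C7, and C9, the neighbour of C8, joins C4. The bromofuran is thus the diene, through its ring carbons C2, C1, C8 and C9. C1-C2 drops to a single bond, C9-C8 drops to a single bond, and C4-C7 drops to a single bond. C8-C1 rises to a double bond, with the bromine still on C1.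

At the transition state the reacting atoms C9, C8, C1, C2, C7 and C4 form a ring of six atoms, and the calculated shape is exo, with the carbonyl group s-cis to the reacting C4-C7 double bond and with boron anti.

The product as drawn is bicyclic: the carbons C1, C2, C7, C4, C9 and C8 make a six-membered ring, and the oxygen, still bonded to C2 and C9, bridges it. C7 keeps the carbonyl group with its boron unit, and C4 keeps the chlorine. C2, C9, C4 and C7 are drawn as stereocentres.

What remains is the height of the barrier.

No structure was relaxed in a solvent: each number there rests on single points at the gas-phase geometries and is set against the gas phase; energies are electronic, at B3LYP-D3(BJ)/def2-SVP, the barrier counted from the complex of the two partners; 0.5 kcal/mol or less counts as about the same.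

The calculation gives a barrier of 17.6 kcal/mol in the gas phase.

In the conductor-like model acetonitrile lowers the barrier by 4.1 kcal/mol and toluene lowers it by 2.2 kcal/mol.

In SMD acetonitrile lowers the barrier by 4.8 kcal/mol and toluene lowers it by 2.5 kcal/mol.

For acetonitrile SMD leaves the barrier 0.7 kcal/mol below the conductor-like model's, the larger of the two gaps between the models.

Charges are IAO charges.

The labelled atoms are C1, C2, C8 and C9, the four ring carbons of the bromofuran, and C4 and C7, the two alkene carbons of the other reactant; at them C9-C4 and C2-C7 form, C8-C1 rises to a double bond, and C9-C8, C1-C2 and C4-C7 drop to single bonds.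

Signs aside, the labelled atoms bear 0.11 e more charge at the transition state than at the reactant end of the path.

Of every 100 steps computed alike whose labelled atoms bear over 0.10 e more charge, signs aside, at the transition state, acetonitrile in the conductor-like model lowers the barrier in 64, leaves it about the same in 20 and raises it in 16: this step is one of the 64 with the lower barrier; in SMD acetonitrile lowers this step's barrier.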